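Let us put the reaction on the board, `C=[C:3](C(C)N)[CH2:7][C:4](=[O:6])[NH2:8]>>C=[C:3](C(C)N)[NH2:8].[O:6]=[C:4]=[CH2:7]`, and begin where the forecaster began. On seeing the structures, the forecaster pictured a four-centred shift, with C3, C7, C4 and N8 as the corners. The forecaster reasoned that such an arrangement would have poor orbital overlap at the transition state. It reasoned further that the amide nitrogen would be a reluctant migrating group, since its lone pair was thought to be tied up in conjugation with the carbonyl group. That conjugation, the forecaster argued, would have to be given up before N8 could bond to C3. The forecaster thought that the alkyl substituent on C3 would do little to stabilise positive character there, and that the terminal methylene of the alkene could spread some of that charge; the latter is mistaken as a resonance argument, since C3 is vinylic and its own π bond cannot delocalise such a charge. The forecaster concluded that nothing in the molecule would offer a strongly polarised alternative, so the barrier should be high. It should, in the forecaster's view, be of the size of a weak carbon-carbon single bond plus the cost of the cyclic arrangement.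

On the look of the transition state, the forecaster reasoned from the energy balance. An amide and an alkene are traded for a ketene and an enamine, and the forecaster judged that this would cost energy and should push the transition state toward the products. The forecaster expected a late transition state. It expected C4-N8 to be lengthened well past its amide value, and it expected the forming C3-N8 to be fairly short by then.

Before we turn to the calculation, let us read the drawing for ourselves. In the reactant `C=[C:3](C(C)N)[CH2:7][C:4](=[O:6])[NH2:8]`, the methylene C7 sits between C3 and the carbonyl carbon C4, and C4 carries O6 and the amino nitrogen N8. In the products, N8 stands on C3 in `C=[C:3](C(C)N)[NH2:8]`, and C7, C4 and O6 make up `[O:6]=[C:4]=[CH2:7]`. So C3-N8 forms, C7-C3 breaks, C4-N8 breaks, and C7-C4 rises to a double bond. The reacting atoms form a ring of four atoms at the transition state.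

The saddle point and the energies are the RGD1 data set's: electronic energies at B3LYP-D3/TZVP in the gas phase, each side as the set optimised it, each molecule on its own. The set assigned the saddle point to this reaction with a trained classifier and reports no path followed from it at a DFT level. Bond orders (Wiberg, IAO basis) and IAO charges are ours, at B3LYP-D3(BJ)/def2-SVP on the set's geometries.

We take the geometry of the saddle point, bond by bond. For the new bond to nitrogen, the optimised structure has C3-N8 measuring 1.63 Å at the transition state. The forecast of 1.95 Å for C3-N8 came out 0.32 Å too long. Next comes the amide bond, where we find C4-N8 measuring 1.56 Å. For this second distance, the forecast of 1.70 Å for C4-N8 came out 0.14 Å too long, which counts as a hit. The third side of the ring is the carbon-carbon bond, and here we read C7-C3 measuring 1.80 Å.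

Now let us ask how far each bond has come in bond order. At the nitrogen end, C3-N8 has made 63% of its change in bond order. For the two breaking bonds, C7-C3 has made 34% of its change in bond order, and C4-N8 has made 36% of its change in bond order. Setting the forming bond against each of them: at the transition state, C7-C3 is less advanced than C3-N8, and at the transition state, C4-N8 is less advanced than C3-N8. Over the whole set, the three forming and breaking bonds have made 44% of their change in bond order on average at the transition state. Where does that place the saddle point between the two sides? The blind forecast that the transition state would be late does not hold: the saddle point is central.

That leaves the energies. Between reactant and products the calculation gives a reaction energy of 39.1 kcal/mol. For the way back we have a 55.6 kcal/mol reverse barrier above the separate products. In the forward direction the saddle point stands as a 94.6 kcal/mol barrier above the reactant. On that height, the blind forecast of 60.0 kcal/mol for the barrier came out 34.6 kcal/mol too low.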